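What has to happen to the bonds in `CCC[CH2:1][C:4](=O)[N:7]=[N+:5]=[N-:6]>>CCC[CH2:1][N:7]=[C:4]=O.[N:5]#[N:6]`, and how high is the barrier for it?

C1-N7 has to form, and C1-C4 and N7-N5 have to break. Those are the three bonds that appear or vanish. Two further bonds change their order: C4-N7 rises to a double bond, and N5-N6 rises to a triple bond.

Let us read that off the structures atom by atom. In the reactant `CCC[CH2:1][C:4](=O)[N:7]=[N+:5]=[N-:6]`, C4 is the carbonyl carbon. It carries the oxygen, the butyl group through C1, and the azide group through N7. The azide group runs N7, N5, N6, drawn with two double bonds, a formal plus charge on N5 and a formal minus charge on N6.

Now look at the products. In `CCC[CH2:1][N:7]=[C:4]=O`, C1 stands on N7, and C4 has two neighbours left, N7 and the oxygen, each joined to it by a double bond. The other product, `[N:5]#[N:6]`, is N5 and N6 alone, joined by a triple bond. So the butyl group changes its address: it leaves C4 and ends on N7, the atom next door.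

Count the bonds at the two central atoms. N7 starts with a single bond to C4 and a double bond to N5, and it ends with a double bond to C4 and a single bond to C1. C4 has four bonds as drawn on both sides of the arrow. The carbonyl oxygen stays on C4, and the three remaining carbons of the butyl group take part in no bond change. In both products every atom is formally neutral.

All of this happens in the one step drawn, across one saddle point. What remains is the height of that saddle point.

Energies are electronic, at B3LYP-D3(BJ)/def2-SVP; the barrier is counted from the minimum at the reactant end of the path; each number in a solvent rests on single points at the gas-phase geometries and is set against the gas phase; 0.5 kcal/mol or less counts as about the same. The calculation gives this step a barrier of 36.1 kcal/mol in the gas phase. Acetonitrile lowers the barrier by 1.3 kcal/mol in the conductor-like model and lowers it by 0.7 kcal/mol in SMD. Toluene lowers the barrier by 0.7 kcal/mol in the conductor-like model and lowers it by 0.3 kcal/mol in SMD: the second counts as about the same as in the gas phase. Acetonitrile leaves the barrier 0.6 kcal/mol below where toluene leaves it, both in the conductor-like model. The charges are IAO charges. The labelled atoms are C1, the methylene carbon of the butyl group, C4, the carbonyl carbon, and N7, N5 and N6, the three azide nitrogens; at them C1-N7 forms, C1-C4 and N7-N5 break, C4-N7 rises to a double bond and N5-N6 rises to a triple bond. At the transition state the labelled atoms bear 0.42 e less charge, signs aside, than at the reactant end of the path. In every 100 steps computed alike whose labelled atoms bear over 0.10 e less charge, signs aside, at the transition state, acetonitrile in the conductor-like model lowers the barrier in 31, raises it in 34 and leaves it about the same in 35: this step belongs to the 31 with the lower barrier; in SMD acetonitrile lowers this step's barrier. On the same geometries the more reliable ωB97M-V/def2-TZVP gives this step a gas-phase barrier of 27.5 kcal/mol.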